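`C/[CH:6]=[C:9](/O)[CH:7]=O`

In the reactant, C6 carries a methyl group and one hydrogen and is joined by a double bond to C9. C9 carries a hydroxyl group and, as its third neighbour, the aldehyde carbon C7, which holds a doubly bonded oxygen and the hydrogen H7. Neither side of the reaction bears a formal charge. The reaction as drawn is `C/[CH:6]=[C:9](/O)[CH:7]=O>>C[CH2:6][C:9](O)=[C:7]=O`. Reading across the arrow, the carbon chain C6, C9, C7 stays connected, the methyl group stays on C6 and the hydroxyl group stays on C9. One atom changes place: H7 leaves the aldehyde carbon and appears on C6, on the other side of C9. C6-H7 forms and C7-H7 breaks. C9-C6 drops to a single bond and C9-C7 rises to a double bond, so C7 ends with two double bonds, one to C9 and one to its oxygen, and C6 ends as a methylene carbon between the methyl group and C9. At the transition state the reacting atoms H7, C6, C9 and C7 form a ring of four atoms.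

The drawing leaves several matters open. How high is the transition state for this shift of H7? Where on the path does it lie? Do C7-H7 and C6-H7 change together or one after the other? And where does the product end lie relative to the reactant end?

Throughout, barriers are counted from the minimum at the reactant end of the path; unless something else is named they are given in electronic energy, in the gas phase, at B3LYP-D3(BJ)/def2-SVP. Likewise, charges are IAO charges and bond orders are Wiberg bond orders in the IAO basis. Along the path, the two distances to read are those from H7 to C7 and from H7 to C6, each with its bond order. In the computed path, at 1% of the stretch of the path in which the bonds change the electronic energy at B3LYP-D3(BJ)/def2-SVP in the gas phase is 52.0 kcal/mol above the minimum at the reactant end of the path, with C6-H7 at 1.99 Å (bond order 0.03), C7-H7 at 1.13 Å (0.84).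

The next place to look at is the summit of the path, the transition state with its four-atom ring. The climb to it comes out as a barrier of 74.4 kcal/mol in electronic energy above the minimum at the reactant end of the path at B3LYP-D3(BJ)/def2-SVP in the gas phase, and beside it stands a barrier of 76.5 kcal/mol in electronic energy above the minimum at the reactant end of the path at ωB97M-V/def2-TZVP//B3LYP-D3(BJ)/def2-SVP in the gas phase. The position of this summit on the path is the next question. The transition state lies at 49% of the stretch of the path in which the bonds change, and judged by how far the bond changes have come, the transition state is central. In the four-atom ring at that point, at 49% of the stretch of the path in which the bonds change the electronic energy at B3LYP-D3(BJ)/def2-SVP in the gas phase is 74.4 kcal/mol above the minimum at the reactant end of the path, with C6-H7 at 1.51 Å (bond order 0.41), C7-H7 at 1.41 Å (0.44).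

The two bonds to H7 are the next thing to trace through the stretch. In the calculation, C7-H7 is half changed at 48% of the stretch of the path in which the bonds change, and C6-H7 is half changed at 53% of that stretch. As for their sequence, along the path C7-H7 and C6-H7 change together.

What remains to inspect is the other side of the summit, with the same two distances in view. There, at 98% of the stretch of the path in which the bonds change the electronic energy at B3LYP-D3(BJ)/def2-SVP in the gas phase is 43.3 kcal/mol above the minimum at the reactant end of the path, with C6-H7 at 1.12 Å (bond order 0.88), C7-H7 at 1.93 Å (0.04). The point at 98% of that stretch is not the path's end: its energy stands 25.4 kcal/mol above the minimum at the product end of the path. The calculation gives a reaction energy of 17.9 kcal/mol in electronic energy between the minima at the two ends of the path at B3LYP-D3(BJ)/def2-SVP in the gas phase.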